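The reaction `c1ccc(cc1)C(N(C[CH:4]=[CH2:5])c1[c:8]c(c(cc1)F)NC(NC(=O)c1cc(c(OC)c(c1)OC)OC)=S)=O>>c1(OC)c(c(OC)cc(C(NC(=S)Nc2c(F)ccc3[c:8]2[C@H:4](CN3C(=O)c2ccccc2)[CH2:5])=O)c1)OC` has its radical centre at C8, a ring carbon flanked by the carbon bearing the thiourea nitrogen and the carbon bearing the amide nitrogen. That amide nitrogen also holds a benzoyl group and the allyl arm, whose internal alkene carbon C4 is bonded to the terminal carbon C5. In kind, the step is a closure of a five-membered ring by an aryl radical at an allyl group. C4-C8 forms and C5-C4 becomes single. In the product the radical centre is C5.

The forecaster reasoned that the aryl radical at C8 should be very reactive, with its unpaired electron in an in-plane orbital of high s character. It thought that trading the weak alkene pi bond for a strong carbon-carbon sigma bond would release much energy, and it expected an early transition state. The forecaster judged that the main cost would be geometric, since the allyl arm would have to rotate to bring C4 near C8. Freezing the rotations of the tether should add a further free energy penalty. The forming bond was expected to be long in an early transition state, and the forecaster thought the five-membered geometry should tighten it somewhat.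

The optimised structures show C4-C8 measuring 2.31 Å at the saddle and C4-C8 measuring 1.53 Å at the path's end. The blind guess of 2.30 Å for C4-C8 at the transition state proved 0.01 Å too short. The alkene bond appears with a C5-C4 distance of 1.32 Å at the path's reactant end, C5-C4 measuring 1.35 Å at the transition state and C5-C4 measuring 1.48 Å at the path's end.

Now the energies: the zero is the reactant-side minimum, with gas-phase free energy (298 K and 1 atm, Grimme's treatment of low modes). OrbMol v2 (a neural network potential) yielded energies and coordinates. The ring closure has a barrier that comes to 3.6 kcal/mol. The blind guess of 7.0 kcal/mol for the barrier turned out 3.4 kcal/mol too high. The energy balance of the step is a -29.8 kcal/mol reaction energy from the first minimum to the last. The path was traced from one starting conformer. The potential approximates ωB97M-V/def2-TZVPD.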